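`C[C:3]#[CH:7].COc1ccc([S:8][OH:5])cc1>>COc1ccc([S@@:8]([C:3](C)=[CH2:7])=[O:5])cc1`

`C[C:3]#[CH:7].FC(F)(F)c1ccc([S:8][OH:5])cc1>>C[C:3](=[CH2:7])[S@:8](c1ccc(C(F)(F)F)cc1)=[O:5]`

As drawn, from left to right, either reaction is a syn addition of a sulfenic acid to an alkyne over five centres, giving the vinyl sulfoxide.

Both members start from the same alkyne, propyne, whose terminal carbon C7 carries one hydrogen and whose internal carbon C3 carries the methyl group. Both also use the same reacting unit on the other partner: an aryl ring bonded to S8, with S8 bonded to O5 and O5 bonded to H5. The 4-methoxyphenyl member and the 4-(trifluoromethyl)phenyl member share one pattern of bond changes. The C3-S8 bond forms, the C7-H5 bond forms, and the O5-H5 bond breaks. C7-C3 is drawn as a triple bond in the alkyne and as a double bond in the product, and the sulfur-oxygen bond is drawn single in the sulfenic acid and double in the product. The one group changed is the substituent on the ring: a methoxy group in the 4-methoxyphenyl member and a trifluoromethyl group in the 4-(trifluoromethyl)phenyl member. It stands at the ring position para to the carbon bonded to S8. Neither that ring position nor any neighbour of it gains or loses a bond. Each product has S8 bonded to O5, to its aryl ring and to C3, and C3 carries the methyl group and a double bond to the methylene end C7, which now holds the former H5.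

The zero of both barriers is the separated molecules; a gap is called only where it is larger than 1.0 kcal/mol; each structure is the one optimised in the gas phase, and the solvent model is laid on it by a single point; the barriers are told in electronic energy, all of them at B3LYP-D3(BJ)/def2-SVP.

The 4-methoxyphenyl member's barrier stands at 6.6 kcal/mol and the 4-(trifluoromethyl)phenyl member's at 7.3 kcal/mol in the gas phase; with 0.7 kcal/mol between the two, the barriers are too close to call.

In a conductor-like polarizable continuum model of acetonitrile, the 4-methoxyphenyl member has a barrier of 9.4 kcal/mol and the 4-(trifluoromethyl)phenyl member one of 10.5 kcal/mol; the gap is 1.1 kcal/mol, and the lower barrier is the 4-methoxyphenyl member's.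

Set against the gas phase, the conductor-like model of acetonitrile moves the 4-methoxyphenyl member's barrier by +2.8 kcal/mol and the 4-(trifluoromethyl)phenyl member's by +3.2 kcal/mol; the 4-(trifluoromethyl)phenyl member's barrier less the 4-methoxyphenyl member's makes a gap of +0.7 kcal/mol before the change and of +1.1 kcal/mol after, a move of 0.4 kcal/mol.

Over 212 counted pairs, made of 169 reactions of this class, the sizes of the moves have these medians: 2.8 kcal/mol for a barrier, 0.3 kcal/mol for a gap; for eight of ten gaps the move is 0.8 kcal/mol or less; among the 99 pairs with a called gap in the gas phase the order is the same in the conductor-like model of acetonitrile for 84, the other way round for none and too close to call for 15; this pair is one of those counted.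

Should a further pair of this class come up, the estimate of the gap in the conductor-like model of acetonitrile is the gap in the gas phase, to within 0.8 kcal/mol in eight cases of ten; against a gap's 0.3 kcal/mol, a barrier's own median move is 2.8 kcal/mol: twice as much or more; what is counted is how the change of medium carries through a pair, not the error of the continuum model.

This pair's own move of the gap, 0.4 kcal/mol, lies within the 0.8 kcal/mol of eight in ten; in the gas phase the two are too close to call; in the conductor-like model of acetonitrile the 4-methoxyphenyl member has the lower barrier.

How often such an estimate holds was counted on some computed cases of the class; for further cases it may hold less often.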